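`C[C:2](=[O:10])[CH:8]=[C:1]=[O:7].FC(F)(F)[C:3]#[CH:9]>>C[c:2]1[o:10][cH:9][c:3](C(F)(F)F)[c:1](=[O:7])[cH:8]1`

`C[C:2](=[O:10])[CH:8]=[C:1]=[O:7].Clc1ccc([C:3]#[CH:9])cc1>>C[c:2]1[o:10][cH:9][c:3](-c2ccc(Cl)cc2)[c:1](=[O:7])[cH:8]1`

The two reactions drawn here belong to one class: read from left to right, each is a [4+2] cycloaddition of an alpha-oxoketene with an alkyne to a 4H-pyran-4-one.

The trifluoromethyl member and the 4-chlorophenyl member share one partner, the alpha-oxoketene `C[C:2](=[O:10])[CH:8]=[C:1]=[O:7]`. Its ketene unit runs from O7 through C1 to C8, and C8 is joined to the acetyl carbon C2, which carries a methyl group and the carbonyl oxygen O10. The second partner is in each case a terminal alkyne, with the hydrogen-bearing carbon C9 at its end and C3 as its inner carbon: `FC(F)(F)[C:3]#[CH:9]` in the trifluoromethyl member and `Clc1ccc([C:3]#[CH:9])cc1` in the 4-chlorophenyl member. Two bonds form, O10-C9 and C1-C3, and no drawn bond breaks. The atoms O10, C2, C8, C1, C3 and C9 thereby close a six-membered ring. Within this ring, O10-C2 drops to a single bond, C2-C8 rises to a double bond, C8-C1 drops to a single bond, and the triple bond C9-C3 becomes a double bond. The one group that is changed stands on C3: a trifluoromethyl group in the trifluoromethyl member, a 4-chlorophenyl group in the 4-chlorophenyl member. It is attached directly to a reacting atom, the alkyne carbon that enters the new bond C1-C3. The products are the pyranones `C[c:2]1[cH:8][c:1](=[O:7])[c:3](C(F)(F)F)[cH:9][o:10]1` and `C[c:2]1[cH:8][c:1](=[O:7])[c:3](-c2ccc(Cl)cc2)[cH:9][o:10]1`, with the ring oxygen O10 between C2 and C9, the methyl group on C2, and O7 on C1 outside the ring.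

Either member's barrier starts from the separated molecules; the barriers are told in electronic energy, in the gas phase; a gap is called only where it is larger than 1.0 kcal/mol; one set of geometries, from B3LYP-D3(BJ)/def2-SVP, serves both levels.

At B3LYP-D3(BJ)/def2-SVP one finds a barrier of 13.8 kcal/mol for the trifluoromethyl member and of 17.0 kcal/mol for the 4-chlorophenyl member; between the two lies a gap of 3.2 kcal/mol, the trifluoromethyl member being the lower.

At B3LYP-D3(BJ)/def2-TZVP, the trifluoromethyl member has a barrier of 18.0 kcal/mol and the 4-chlorophenyl member one of 21.0 kcal/mol, a gap of 3.0 kcal/mol with the trifluoromethyl member as the lower.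

The change from B3LYP-D3(BJ)/def2-SVP to B3LYP-D3(BJ)/def2-TZVP moves the trifluoromethyl member's barrier by +4.2 kcal/mol and the 4-chlorophenyl member's by +4.0 kcal/mol: the gap (the 4-chlorophenyl member's barrier less the trifluoromethyl member's) goes from +3.2 kcal/mol to +3.0 kcal/mol and so moves by 0.2 kcal/mol.

Taking the counted pairs of the class together, 299 pairs of 216 reactions, a gap moves by 0.3 kcal/mol in the median where a barrier moves by 3.6 kcal/mol (sizes alone), and by 0.6 kcal/mol or less in eight pairs of ten; the order that is called at B3LYP-D3(BJ)/def2-SVP, in 196 pairs, stands at B3LYP-D3(BJ)/def2-TZVP in 179, is turned round in none and is too close to call in 17; this pair is one of those counted.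

As for a further pair of this class, carry the gap over from B3LYP-D3(BJ)/def2-SVP to B3LYP-D3(BJ)/def2-TZVP unchanged and allow 0.6 kcal/mol, which covers eight cases of ten; a barrier by itself moves by 3.6 kcal/mol in the median, at least twice as far as a gap (0.3 kcal/mol); what is counted is how the change of level carries through a pair, not the error of either level.

For this pair the gap's move is 0.2 kcal/mol: within the 0.6 kcal/mol of eight in ten; the order of the two holds, with the trifluoromethyl member the lower at B3LYP-D3(BJ)/def2-SVP as at B3LYP-D3(BJ)/def2-TZVP.

How often such an estimate holds was counted on some computed cases of the class; for further cases it may hold less often.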